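Which bonds have to be made and broken in `C[O:2][CH2:9]C.C=[C:8]=[CH:6]N>>C=[C:8]([CH:6](N)[O:2]C)[CH2:9]C`, and what is the barrier of this step?

The steps classed with this one are steps that start from two molecules, taken from a public data set and computed anew; they share one pattern of bonds with it: a carbon-carbon bond forms, a carbon-oxygen bond forms, a carbon-oxygen bond breaks and a carbon-carbon double bond becomes a single bond. The class takes in which changing bonds share an atom and leaves out all else in a structure; in size the members go up to 10 non-hydrogen atoms.

The bonds to make are C9-C8 and O2-C6, the bond to break is C9-O2, and C6-C8 drops to a single bond. Two neutral molecules meet here. One is ethyl methyl ether, in which O2 carries a methyl group and the ethyl group, and C9 is the methylene carbon of that ethyl group, with two hydrogens and a methyl group beside its bond to O2. The other is aminoallene, a chain of three carbons joined by two double bonds: a methylene end, then C8 in the middle, which carries no hydrogen, then C6, which carries one hydrogen and the amino group. At the saddle point C9, O2, C6 and C8 form a ring of four atoms. In the product C8 bears the ethyl group through C9, and C6 bears a hydrogen, the amino group and a methoxy group, whose oxygen is O2. C9 is now joined to C8 and to its methyl group, and O2 links its methyl group to C6.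

Gas phase, electronic energies, barriers from the separated molecules; the geometries come from B3LYP-D3(BJ)/def2-SVP. This step's barrier is 79.3 kcal/mol at B3LYP/def2-SVP and 71.3 kcal/mol at B3LYP-D3(BJ)/def2-SVP: it moves by -8.0 kcal/mol. Over 179 steps of the class, computed alike, that change has a median of -6.4 kcal/mol; its middle eight tenths run from -8.1 kcal/mol to -5.2 kcal/mol: this step lies inside that span. Take the barrier at B3LYP/def2-SVP of a next step computed alike and add the median of its class; the barrier at B3LYP-D3(BJ)/def2-SVP should lie within 1.7 kcal/mol of that: in the class itself that held for eight of ten or more of the steps. With nothing added this step's barriers at B3LYP/def2-SVP and at B3LYP-D3(BJ)/def2-SVP lie 8.0 kcal/mol apart; once the median is added the distance is 1.6 kcal/mol (the sum: 72.9 kcal/mol): within the allowance. This step belongs to the 179 steps counted.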